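The question is how high the barrier of the step `CO[C:4]1=[CH:6][C@@H:10]2[CH:7]=[CH:9][C@@:11]1(C)[C:3](=O)[O:8]2>>CO[c:4]1[c:11](C)[cH:9][cH:7][cH:10][cH:6]1.O=[C:3]=[O:8]` lies and what reaction energy it has. C11 carries a methyl group and is bonded to C3, the carbonyl carbon. C10 carries one hydrogen and is bonded to O8, the ring oxygen. O8 is bonded to C3, so C3 and O8 form a bridge from C11 to C10. C4 stands next to C11 and carries the methoxy group. C4 is double-bonded to C6, which is bonded to C10, and C7 is double-bonded to C9, which is bonded to C11. The carbon ring of the reactant has six members and two double bonds. C11-C3 and C10-O8 break, and the bridge leaves as `O=C=O`. The carbon ring remains and ends up as `CO[c:4]1[cH:6][cH:10][cH:7][cH:9][c:11]1C`. That product carries the methoxy group on C4 and the methyl group on C11.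

As drawn, from left to right, this step is a retro-Diels-Alder loss of carbon dioxide from the bicyclic adduct of a 2-pyrone and an alkyne.

The forecaster reasoned that both bonds would break in a single transition state. The forecaster thought that the aromatic ring taking shape would stabilise that transition state. The forecaster reasoned that the methoxy group on C4 would lower the barrier slightly by stabilising partial positive charge on the carbon ring. It concluded that the barrier would lie below that of a system gaining no aromatic ring. The forecaster reasoned that carbon dioxide and the new aromatic ring would make the step run downhill. It expected the bicycle with its two isolated double bonds to give up energy on the way.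

What follows is electronic energy at ωB97M-V/def2-TZVP on geometries from B3LYP-D3(BJ)/def2-SVP in the gas phase wherever nothing else is named, with each barrier counted from the reactant at its lowest located minimum. The step has to cross a 17.2 kcal/mol barrier in electronic energy above the reactant at its lowest located minimum at ωB97M-V/def2-TZVP//B3LYP-D3(BJ)/def2-SVP in the gas phase. The blind forecast of 27.0 kcal/mol for the barrier in electronic energy above the reactant at its lowest located minimum at ωB97M-V/def2-TZVP//B3LYP-D3(BJ)/def2-SVP in the gas phase lies 9.8 kcal/mol over the calculated value.

The same saddle point can be read at other levels. On the geometries optimised at B3LYP-D3(BJ)/def2-SVP, the saddle point's and those of the minima on both sides, the barrier in electronic energy above the reactant at its lowest located minimum in the gas phase comes to 12.4 kcal/mol at B3LYP-D3(BJ)/def2-SVP, 17.5 kcal/mol at M06-2X/6-311+G(d,p), 16.0 kcal/mol at PBE0-D3(BJ)/def2-SVP, 16.0 kcal/mol at ωB97X-D/def2-TZVP and 17.2 kcal/mol at ωB97M-V/def2-TZVP. Each of the others can be set against the geometry's own level. Going from B3LYP-D3(BJ)/def2-SVP to M06-2X/6-311+G(d,p)//B3LYP-D3(BJ)/def2-SVP, in electronic energy in the gas phase, raises the barrier, counted from the reactant at its lowest located minimum, by 5.1 kcal/mol. Next, going from B3LYP-D3(BJ)/def2-SVP to PBE0-D3(BJ)/def2-SVP//B3LYP-D3(BJ)/def2-SVP, in electronic energy in the gas phase, raises the barrier, counted from the reactant at its lowest located minimum, by 3.6 kcal/mol. Then, going from B3LYP-D3(BJ)/def2-SVP to ωB97X-D/def2-TZVP//B3LYP-D3(BJ)/def2-SVP, in electronic energy in the gas phase, raises the barrier, counted from the reactant at its lowest located minimum, by 3.6 kcal/mol.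

Solvent comes at the end of this survey, first the polar medium and then the nonpolar one. Going from the gas phase to a conductor-like polarizable continuum model of acetonitrile at B3LYP-D3(BJ)/def2-SVP, in electronic energy, lowers the barrier, counted from the reactant at its lowest located minimum, by 1.9 kcal/mol, and going from the gas phase to the SMD (solvation model based on density) continuum model of acetonitrile at B3LYP-D3(BJ)/def2-SVP, in electronic energy, lowers the barrier, counted from the reactant at its lowest located minimum, by 1.6 kcal/mol. Going from the gas phase to a conductor-like polarizable continuum model of toluene at B3LYP-D3(BJ)/def2-SVP, in electronic energy, moves the barrier, counted from the reactant at its lowest located minimum, by 1.0 kcal/mol, which counts as about the same, and going from the gas phase to the SMD (solvation model based on density) continuum model of toluene at B3LYP-D3(BJ)/def2-SVP, in electronic energy, moves the barrier, counted from the reactant at its lowest located minimum, by 0.8 kcal/mol, which counts as about the same.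

There remains the place where the step leads. The path ends with a -45.2 kcal/mol reaction energy in electronic energy between the minima at the two ends of the path at ωB97M-V/def2-TZVP//B3LYP-D3(BJ)/def2-SVP in the gas phase. It also shows a -50.8 kcal/mol reaction energy in electronic energy between the minima at the two ends of the path at B3LYP-D3(BJ)/def2-SVP in the gas phase. The two product molecules give a -41.8 kcal/mol reaction energy in electronic energy between the separate, relaxed molecules of the two sides at ωB97M-V/def2-TZVP//B3LYP-D3(BJ)/def2-SVP in the gas phase. The blind forecast of -52.0 kcal/mol for the reaction energy in electronic energy between the separate, relaxed molecules of the two sides at ωB97M-V/def2-TZVP//B3LYP-D3(BJ)/def2-SVP in the gas phase lies 10.2 kcal/mol under the calculated value.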